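In `O=[C:5]=[CH:1]Br.BrC=[C:7]=[O:8]>>O=[C:5]1[C@H:1](Br)/[C:7](=C/Br)[O:8]1`, what has to happen at C1-C7, C5-O8, C1-C5 and C7-O8, and how far apart do the two sides lie?

As drawn, from left to right, this step is a [2+2] cycloaddition of two ketenes to a 4-alkylidene beta-lactone (the diketene type).

Two bonds form, C1-C7 and C5-O8, and each joins an atom of one molecule to an atom of the other. Both reactants are the same ketene, `O=C=CBr`, labelled in two ways. In `O=[C:5]=[CH:1]Br` the reacting pair is C5, the central carbon, and C1, the terminal carbon, which bears bromine and hydrogen. In `BrC=[C:7]=[O:8]` the reacting pair is C7, again the central carbon, and its oxygen O8. C1-C5 drops to a single bond, and C7-O8 drops to a single bond; neither pair of atoms comes apart. The product, `O=[C:5]1[C@H:1](Br)/[C:7](=C/Br)[O:8]1`, is one molecule with a ring of four atoms: C1, C5, O8 and C7. C1 becomes a stereocentre, drawn with one configuration. C5 is the carbonyl carbon of the lactone. C7 bears the exocyclic double bond to the second bromine-bearing carbon, and the configuration of that double bond is drawn as well.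

Both reaction energies are differences between the separate, relaxed molecules of the two sides, product side less reactant side; the geometries, the harmonic frequencies and the energies all come from one level, B3LYP-D3(BJ)/def2-SVP in the gas phase; throughout this class two molecules become one. The correction of this step is +4.1 kcal/mol: its reaction energy is -34.2 kcal/mol in electronic energy and -30.1 kcal/mol with zero-point energy. Zero-point energy is what vibrations hold even at absolute zero; where two molecules join, part of their translation and rotation turns into new vibrations, which add to the product side's zero-point energy. Class aside, over 22,029 computed steps in which two molecules become one, none larger than 28 non-hydrogen atoms, the corrections centre on a median of +4.5 kcal/mol, with four in five between +3.4 kcal/mol and +5.6 kcal/mol; for a step whose class is not counted, that gives: electronic reaction energy plus 4.5 kcal/mol, margin 1.1 kcal/mol. That margin comes from the classes counted, most of them cycloadditions, and holds less often outside them. In this one class 134 steps are counted: median correction +4.1 kcal/mol, four fifths of them between +3.8 kcal/mol and +4.7 kcal/mol; this step lies inside that range. For a further step of the class: add 4.1 kcal/mol to its electronic reaction energy to obtain the one with zero-point energy; margin 0.6 kcal/mol (how far that range reaches from its median); the margins told here describe the correction's spread, not the reaction energy's accuracy. For this step the count of molecules alone leads to -29.7 kcal/mol, the calculation to -30.1 kcal/mol: a gap of 0.4 kcal/mol, inside the count's margin of 1.1 kcal/mol. With the class's median, -34.2 kcal/mol plus 4.1 kcal/mol, the estimate for this step, -30.1 kcal/mol, meets the computed value to the tenth; on this step the class's rule is the closer of the two.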